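In `C#[C:5][C:9](C)([CH:4]=[O:3])[NH:6]C` the carbon C9 bears four groups: a methyl group, an ethynyl group attached through C5, a formyl group made up of C4 and O3, and a methylamino group whose nitrogen N6 carries the hydrogen H6. The step as drawn is `C#[C:5][C:9](C)([CH:4]=[O:3])[NH:6]C>>C#[C:5][CH:4]([OH:3])/[C:9](C)=[N:6]/C`. Sorted by what happens to the bonds, this step stands with steps that start from one molecule, from a public data set, recomputed at one level, in which likewise a carbon-carbon bond forms, a hydrogen-oxygen bond forms, a carbon-carbon bond breaks, a hydrogen-nitrogen bond breaks, a carbon-nitrogen single bond becomes a double bond and a carbon-oxygen double bond becomes a single bond. Membership goes by the changing bonds and by which of them share an atom, not by what else the molecule bears; the largest member has 10 non-hydrogen atoms. The formyl carbon C4 is bonded directly to C9 and carries one hydrogen besides O3, while N6 is the second heteroatom on this pair of neighbouring carbons. Two bonds form and two break. Among the carbon atoms, C9-C5 breaks and C4-C5 forms, with C5 the ethynyl carbon that changes partner. Among the heteroatoms, the N-H bond N6-H6 breaks and O3-H6 forms. In the same step C4-O3 drops to a single bond and C9-N6 rises to a double bond. New in the product `C#[C:5][CH:4]([OH:3])/[C:9](C)=[N:6]/C` are a hydroxyl group on C4, which now also bears the ethynyl group, and a carbon-nitrogen double bond at C9, with N6 bearing a methyl group and no hydrogen. At the saddle point the reacting atoms form a ring of six atoms. The two barriers told here count from the minimum at the reactant end of the path; in this class one molecule passes through the saddle point; all at B3LYP-D3(BJ)/def2-SVP, geometries and harmonic frequencies too, as an ideal gas at 298.15 K and 1 atm. To reach a free energy of activation the electronic barrier is corrected for zero-point energy, for thermal enthalpy and, through minus the temperature times its change, for entropy. In free energy the barrier of this step reads 36.0 kcal/mol, in electronic energy 37.4 kcal/mol: they differ by the correction, -1.4 kcal/mol. A lone molecule gives up neither its translation nor much of its rotation on the way up, so the entropy term stays small: -0.1 kcal/mol. 53 steps of the class are counted: their median correction is -2.5 kcal/mol, and four of five run from -3.8 kcal/mol to -1.2 kcal/mol; this step's correction lies inside that range. With 2.5 kcal/mol taken off, the electronic barrier met the barrier in free energy within 1.3 kcal/mol in at least four of five counted steps; the same serves for a further step of the class. Checked on this step itself: 34.9 kcal/mol from the rule, 36.0 kcal/mol from the calculation, a distance of 1.1 kcal/mol, inside the margin.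

How often such an estimate holds was counted on some computed cases of the class; for further cases it may hold less often.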